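In `CC(=O)[CH:1]=[N+:7]=[N-:6].C[C:9]([N+](=O)[O-])=[CH2:4]>>CC(=O)[C@H:1]1[N:7]=[N:6][CH2:4][C@@:9]1(C)[N+](=O)[O-]`, the bonds that have to be made are C1-C9 and N6-C4, and none of the bonds between the reacting atoms has to break. The step drawn here, read from left to right, is a 1,3-dipolar cycloaddition of a diazo compound to an alkene. The diazo compound `CC(=O)[CH:1]=[N+:7]=[N-:6]` supplies three of the reacting atoms in a chain: the carbon C1, the central nitrogen N7, which carries a formal positive charge, and the terminal nitrogen N6, which carries a formal negative charge. The alkene `[CH2:4]=[C:9](C)[N+](=O)[O-]` supplies the other two reacting atoms, the methylene carbon C4 and the substituted carbon C9. Two bonds form, and each joins one end of the three-atom chain to one end of the alkene: C1 bonds to C9, and N6 bonds to C4. C1-N7 drops to a single bond, and C9-C4 also drops to a single bond. N7-N6 is drawn as a double bond in the diazo compound and again in the product `CC(=O)[C@H:1]1[N:7]=[N:6][CH2:4][C@@:9]1(C)[N+](=O)[O-]`. That product has a five-membered ring made up of C1, N7, N6, C4 and C9, and neither N7 nor N6 carries a formal charge there. The groups at the reacting atoms differ from one end of each partner to the other. C1 carries one hydrogen and an acetyl group, whose carbonyl carbon is bonded directly to C1. C9 carries a methyl group and a nitro group, whose nitrogen is bonded directly to C9. C4 carries two hydrogens and no other group, and N6 and N7 carry no substituent in the diazo compound or in the product. The new bond C1-C9 links the carbon that bears the acetyl group to the carbon that bears the nitro group, while the new bond N6-C4 links the bare terminal nitrogen to the methylene carbon. In the product the acetyl and nitro groups stand on neighbouring ring atoms, and C1 and C9 are both stereocentres, each drawn with a defined configuration. At the saddle point the reacting atoms form a ring of five atoms, and the carbonyl of the acetyl group is s-trans to the C1-N7 bond. At B3LYP-D3(BJ)/def2-SVP in the gas phase: electronic energies, counted from the complex of the two partners; a bond's progress is the share made of its change in Wiberg bond order between the path's two ends. The barrier comes to 22.4 kcal/mol, the reaction energy to -16.1 kcal/mol. The saddle point in numbers: C1-C9 2.25 Å (bond order 0.33) and N6-C4 2.08 Å (bond order 0.41). On the mean the two forming bonds have come 38% of their way at the saddle point; the 657 steps of its class computed alike show a median of 34%, eight of ten between 27% and 39%: this step lies at the upper edge of that span. Halved at the median of their reaction energies, -23.3 kcal/mol, these steps show a median of 32% at the saddle points of the more downhill half and of 37% in the other half: in this class the bonds have come less far at the saddle points of the more downhill steps; this step is of the less downhill half. Three classes computed alike, in the order of their median reaction energies, each with that median and with the median of how far the bonds have come at its saddle points: a 1,3-dipolar cycloaddition of a nitrile sulfide to an alkene, 410 steps: -33.6 kcal/mol, 27%; this step's class, 657 steps: -23.3 kcal/mol, 34%; a cheletropic loss of sulfur dioxide from a 3-sulfolene to a diene, 408 steps: +1.1 kcal/mol, 54%. For steps of this kind the more reliable ωB97M-V/def2-TZVP puts the reaction energy about 8 kcal/mol lower than B3LYP-D3(BJ)/def2-SVP does, which would make it about -24 kcal/mol for this step. At ωB97M-V/def2-TZVP the median reaction energy for this step's class would be about -31 kcal/mol in place of -23.3 kcal/mol. At ωB97M-V/def2-TZVP the median reaction energy for the 1,3-dipolar cycloaddition of a nitrile sulfide to an alkene would be about -44 kcal/mol in place of -33.6 kcal/mol. At ωB97M-V/def2-TZVP the median reaction energy for the cheletropic loss of sulfur dioxide from a 3-sulfolene to a diene would be about +14 kcal/mol in place of +1.1 kcal/mol.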